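The bonds to be made and broken stand in the labels of `[CH3:1][OH:8].C1CC([N:9]=[CH2:7])C1>>[CH2:1]=[O:8].C1CC([NH:9][CH3:7])C1`: H1-C7 and H8-N9 form, H1-C1 and O8-H8 break.

As drawn, from left to right, this step is an uncatalysed transfer of two hydrogens from an alcohol to an imine.

What are the two reacting molecules? The alcohol is methanol, `[CH3:1][OH:8]`. C1 carries three hydrogens, H1 among them, and a single bond to O8, and O8 carries H8. The imine is `C1CC([N:9]=[CH2:7])C1`. C7 is a methylene end, joined by a double bond to N9, and N9 carries a cyclobutyl group, a saturated ring of four carbons attached through one ring carbon.

What sits at the reacting atoms beyond the bonds that change? C1 keeps two further hydrogens and bears no carbon group. C7 keeps its two hydrogens as well. The cyclobutyl group stands on N9 and on no other reacting atom, and none of its ring bonds changes. Both reactants are neutral as drawn, and so are both products.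

Where does each hydrogen go? H1 passes from carbon C1 to carbon C7. H8 passes from oxygen O8 to nitrogen N9.

What becomes of the bonds between the heavy atoms? Each of the two lies within one molecule. In the alcohol, C1-O8 rises to a double bond. In the imine, C7-N9 drops to a single bond.

What is new in the products? One is formaldehyde, `[CH2:1]=[O:8]`, whose C1 bears two hydrogens. The other is the secondary amine `[CH3:7][NH:9]C1CCC1`, whose C7 is now a methyl group and whose N9 now bears the former H8 beside C7 and the cyclobutyl group.

Electronic energies in the gas phase, barriers from the separated molecules; both levels on geometries from B3LYP-D3(BJ)/def2-SVP. This step's barrier is 17.7 kcal/mol at B3LYP-D3(BJ)/def2-SVP and 23.8 kcal/mol at B3LYP-D3(BJ)/def2-TZVP: it moves by +6.1 kcal/mol. Of its class 92 steps are computed alike: for them that move has a median of +5.8 kcal/mol, and eight of ten lie between +5.0 kcal/mol and +6.7 kcal/mol: this step lies inside that span. A next step of this class computed alike: its barrier at B3LYP-D3(BJ)/def2-SVP plus the class's median, give or take 0.9 kcal/mol, is what to expect at B3LYP-D3(BJ)/def2-TZVP: it held in eight of ten or more of these steps. For this step too the sum came within the allowance: 23.5 kcal/mol, 0.3 kcal/mol from its barrier at B3LYP-D3(BJ)/def2-TZVP; without the median added the miss is 6.1 kcal/mol; this step is one of the 92 steps counted.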